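Look at `[H]/[N:4]=[CH:6]/NC(=O)NC` and ask yourself what a forecaster would say who has nothing but the drawing. The forecaster thought at once of a hydrogen hopping between neighbours. H6 sits on C6, and C6 is doubly bonded to N4. In the product `CNC(=O)N[C-:6]=[NH2+:4]` the same hydrogen sits on N4. So C6-H6 breaks, N4-H6 forms, and the three reacting atoms make a ring of three at the saddle point. The urea part of the chain is drawn the same on both sides.

How would you price such a move without a computer? The forecaster reasoned that the migrating hydrogen would have to sit in a bent bridge between two atoms that are directly bonded to each other. It reasoned that such a bridge should be costly in itself. The forecaster pictured the product as a carbene flanked by two nitrogen atoms, and it thought that their lone pairs would ease the energetic cost of this species without removing it. The forecaster concluded that the climb to the product should be added to the cost of the bridge, so that the barrier would stand high.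

And where along the way would the saddle point lie? The forecaster argued that a step with such a climb should have a transition state that looks like the carbene side. It expected the bond from carbon to hydrogen to be stretched a good deal and the bond from nitrogen to hydrogen to be already short. The forecaster assumed that the two partial bonds would be of like length, and it expected the breaking one to be the longer of the two.

Now to the calculation, geometry ahead of energy. For reference, it gives C6-H6 measuring 1.10 Å at the reactant end of the path and N4-H6 measuring 1.03 Å at the product end of the path. What do you find between these ends? The saddle point shows lengths of 1.30 Å for N4-H6 and 1.28 Å for C6-H6 at the transition state. As for the course of the change, the path runs in one stage.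

Lengths are one gauge, and bond orders are another. A word on the terms: by bond order is meant the Wiberg bond order in the IAO basis, by charge the IAO charge, at B3LYP-D3(BJ)/def2-SVP. The calculation gives C6-H6 with a bond order of 0.51 at the transition state and N4-H6 with a bond order of 0.40. The bond between the two heavy atoms takes part as well, and the calculation gives C6-N4 with a bond order of 1.47. How far has the exchange gone? By this gauge, the two forming and breaking bonds have made 45% of their change in bond order on average. The calculation also gives a synchronicity of 0.96 at the transition state.

What about the hydrogen itself? The calculation gives a charge of 0.14 e on H6 at the reactant end of the path and then a charge of 0.25 e on H6 at the transition state.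

Now you need the energies, and a convention for them: the level is ωB97M-V/def2-TZVP//B3LYP-D3(BJ)/def2-SVP in the gas phase and the energies are given in electronic energy, unless something else is named; a barrier is counted from the minimum at the reactant end of the path. The calculation gives an 80.2 kcal/mol barrier in electronic energy above the minimum at the reactant end of the path at ωB97M-V/def2-TZVP//B3LYP-D3(BJ)/def2-SVP in the gas phase. For the whole step it gives a reaction energy of 29.8 kcal/mol in electronic energy between the minima at the two ends of the path at ωB97M-V/def2-TZVP//B3LYP-D3(BJ)/def2-SVP in the gas phase.

That leaves the verdicts, item by item. On the height of the climb: the blind forecast of 78.0 kcal/mol for the barrier in electronic energy above the minimum at the reactant end of the path at ωB97M-V/def2-TZVP//B3LYP-D3(BJ)/def2-SVP in the gas phase came out 2.2 kcal/mol too low. On the bond to nitrogen: the blind forecast of 1.28 Å for N4-H6 at the transition state came out 0.02 Å too short, which counts as a hit. On the bond to carbon: the forecast of 1.38 Å for C6-H6 came out 0.10 Å too long, which counts as a hit. On the place of the saddle point: the blind forecast that the transition state would be late does not hold: the transition state is central.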